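Student: The same amino-substituted ketone can close a three-membered ring in two ways; which bonds change in each, and how high does each barrier come out?

Tutor: Look at the drawing of the reactant, `C[C:6](C[CH:7]=[C:8](N)N)=[O:1]`. The carbonyl carbon C6 carries a methyl group, the oxygen O1 and a methylene group. That methylene group is bonded to C7, and C7 is doubly bonded to C8, which bears two amino groups. C6 and C7 are thus separated by one carbon atom, so a bond between them closes a ring of three carbons.

Both channels draw that bond. In channel 2, `C[C:6](C[CH:7]=[C:8](N)N)=[O:1]>>C[C:6]12C[CH:7]1[C:8](N)(N)[O:1]2`, C6-C7 forms and C8-O1 forms. The double bond between C7 and C8 and the carbonyl double bond are drawn as single bonds in the product, which holds a four-membered ring with oxygen sharing an edge with the three-membered ring. In channel 1, `N[C:8](N)=[CH:7]C[C:6](=O)[CH3:4]>>N[C:8](N)([C@H:7]1C[C:6]1=O)[CH3:4]`, C6-C7 forms too and the double bond between C7 and C8 again becomes single, but the methyl carbon C4 changes its place: C4-C6 breaks and C4-C8 forms. The carbonyl group is kept, now inside the three-membered ring, and C8 carries the methyl group beside its two amino groups. In each channel the reacting atoms make a ring of four at the transition state.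

What would one say from the structures alone? The forecaster reasoned that the two amino groups would make C7 nucleophilic, so that attack of C7 on C6 should belong to both channels. For channel 2 the forecaster argued that only two bonds need to be made, with the amino groups expected to steady positive charge on C8 while the oxygen would take the negative charge. For channel 1 the forecaster thought that cutting a carbon-carbon single bond and shifting a saturated methyl group should be costly, since a methyl group would have no lone pair to bridge with. The forecaster expected that channel 2 would have the lower barrier.

Now the saddle points. For what follows, the bond orders are of Wiberg's kind, in the IAO basis, at B3LYP-D3(BJ)/def2-SVP on the data set's geometries. For channel 2 the calculation gives 1.56 Å for C6-C7 and 2.22 Å for C8-O1 at the transition state of channel 2. On these two bonds: at the transition state of channel 2, C8-O1 is less advanced than C6-C7. As a measure of progress, on average the two forming bonds stand at 56% of their change in bond order at the transition state of channel 2, and the transition state of channel 2 is central.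

For channel 1 the calculation gives 2.30 Å for C4-C8 and 1.51 Å for C6-C7 and 2.16 Å for C4-C6 at the transition state of channel 1. On the ring bond and the two bonds to the methyl carbon: C6-C7 is further along than C4-C8 at the transition state of channel 1, and at the transition state of channel 1, C6-C7 is further along than C4-C6. Here on average the three forming and breaking bonds stand at 63% of their change in bond order at the transition state of channel 1, and the transition state of channel 1 is late. Setting the two saddle points side by side, the synchronicity at the transition state of channel 1, 0.77, is larger than that at the transition state of channel 2, 0.43.

Next the energies, and a word on convention: energies are given in electronic energy at B3LYP-D3/TZVP in the gas phase, unless something else is named, and a barrier is counted from the reactant as the data set optimised it on its own. The energies are the RGD1 data set's own, at B3LYP-D3/TZVP; the set assigned each saddle point to its reaction with a trained classifier and reports no path followed from any of them at a DFT level; bond orders and charges are ours, at B3LYP-D3(BJ)/def2-SVP on the data set's geometries. On the two product sides, the calculation finds that the reaction energy in electronic energy at B3LYP-D3/TZVP in the gas phase (between the molecules of the two sides, each as the data set optimised it on its own) on channel 2, 40.2 kcal/mol, is higher than that on channel 1, 34.8 kcal/mol.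

On which barrier is which: the blind forecast that channel 2 would have the lower barrier holds: the barrier in electronic energy at B3LYP-D3/TZVP in the gas phase (above the reactant as the data set optimised it on its own) on channel 2, 49.9 kcal/mol, is lower than that on channel 1, 88.3 kcal/mol. By the calculation, the barrier in electronic energy at B3LYP-D3/TZVP in the gas phase (above the reactant as the data set optimised it on its own) of channel 2 lies 38.4 kcal/mol below that of channel 1. On the size of that gap: the blind forecast of 25.0 kcal/mol for the gap by which channel 2 would lie below the other, both barriers taken in electronic energy at B3LYP-D3/TZVP in the gas phase (above the reactant as the data set optimised it on its own), came out 13.4 kcal/mol too small. The calculated barriers say that channel 2 is favoured over channel 1, of the channels that the data set holds from this reactant.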